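`Clc1ccc(/[CH:2]=[S+:6]/[O-:8])cc1.C[C:4]#[C:1]CC#N>>C[C:4]1=[C:1](CC#N)[C@@H:2](c2ccc(Cl)cc2)[S:6][O:8]1`

`CC(C)/[CH:2]=[S+:6]/[O-:8].C[C:4]#[C:1]CC#N>>CC(C)[C@@H:2]1[S:6][O:8][C:4](C)=[C:1]1CC#N`

One class holds both reactions shown: taken from left to right as drawn, either one is a 1,3-dipolar cycloaddition of a sulfine (a thiocarbonyl oxide) to an alkyne.

One thing differs between the two drawings: the group on C2 is a 4-chlorophenyl ring in the 4-chlorophenyl member and an isopropyl group in the isopropyl member. On the left-hand side of each reaction stand two separate molecules. One is the sulfine: C2 carries the group and a hydrogen and is double-bonded to S6, and S6 carries O8, with a plus charge drawn on S6 and a minus charge on O8. The other is the alkyne, with C1 and C4 joined by a triple bond, a methyl group on C4 and a cyanomethyl group on C1. On the right-hand side stands one molecule, a five-membered ring of C2, S6, O8, C4 and C1, with no formal charges. Two bonds are new in both members: C2-C1 forms between the sulfine carbon and the alkyne, and O8-C4 forms between the sulfine oxygen and the other alkyne carbon. C2-S6 drops to a single bond. C1-C4, triple on the left-hand side, is a double bond on the right-hand side. The changed group sits directly on C2 on both sides: on the left on the carbon of the C2-S6 double bond, on the right on the ring carbon between S6 and C1. The isopropyl group is attached through its central carbon, the 4-chlorophenyl ring through the ring carbon opposite the chlorine.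

Two reaction energies within 1.0 kcal/mol of each other are too close to call; otherwise the more negative one is named as the lower; at neither level is a structure relaxed again: reactants and products stand as optimised at B3LYP-D3(BJ)/def2-SVP; a reaction energy is, for both members, the difference between the separate, relaxed molecules of the two sides, left-hand side subtracted from right-hand side; neither the kind of energy nor the medium changes: each number is an electronic reaction energy in the gas phase.

At B3LYP-D3(BJ)/def2-SVP the reaction energy of the 4-chlorophenyl member is -64.4 kcal/mol and that of the isopropyl member -67.7 kcal/mol: a difference of 3.3 kcal/mol, and the isopropyl member lies lower.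

The 4-chlorophenyl member's reaction energy at B3LYP-D3(BJ)/def2-TZVP amounts to -46.5 kcal/mol, the isopropyl member's to -48.2 kcal/mol: a difference of 1.7 kcal/mol, and the isopropyl member lies lower.

Run the isopropyl member's reaction forwards and the 4-chlorophenyl member's backwards, on paper: the energy of that exchange is the isopropyl member's reaction energy less the 4-chlorophenyl member's.

The step from B3LYP-D3(BJ)/def2-SVP to B3LYP-D3(BJ)/def2-TZVP changes the reaction energy of the 4-chlorophenyl member by +17.9 kcal/mol and that of the isopropyl member by +19.5 kcal/mol; the difference was -3.3 kcal/mol and becomes -1.7 kcal/mol: a change of 1.6 kcal/mol.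

The count for this class covers 617 pairs built from 500 reactions: 0.6 kcal/mol is the median size of a difference's change, 18.9 kcal/mol that of a reaction energy's shift; in eight pairs out of ten the change is 1.3 kcal/mol or less; a lower member is named at B3LYP-D3(BJ)/def2-SVP in 470 pairs; at B3LYP-D3(BJ)/def2-TZVP that member stays lower in 422, gives way in none, and the call is too close in 48; this pair was itself counted for the class.

Looking ahead to the next pair of this class, no correction is applied: the difference at B3LYP-D3(BJ)/def2-SVP is taken over at B3LYP-D3(BJ)/def2-TZVP, and eight times out of ten that misses by 1.3 kcal/mol or less; the ranking is kept in 422 of 470 ranked pairs; for a single reaction energy the median shift is 18.9 kcal/mol: at least twice a difference's 0.6 kcal/mol; the 1.3 kcal/mol reflects how the differences scatter, not how accurate either level is.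

For this pair the rule is off by 1.6 kcal/mol, a miss outside the 1.3 kcal/mol that covers eight pairs in ten; at B3LYP-D3(BJ)/def2-SVP as at B3LYP-D3(BJ)/def2-TZVP, the lower reaction energy belongs to the isopropyl member.

How often such an estimate holds was counted on some computed cases of the class; for further cases it may hold less often.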